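The question is how high the barrier of this step stands and how its number moves with level of theory and medium.

In `c1ccc([C:9]#[N+:3][S-:5])cc1` a phenyl group sits on C9, C9 is triple-bonded to N3, and N3 carries S5, with a formal positive charge on N3 and a formal negative charge on S5. In `C[Si](C)(C)[C:1]#[CH:7]` a trimethylsilyl group sits on C1, while C7 is the terminal carbon and bears a hydrogen. The whole step is `c1ccc([C:9]#[N+:3][S-:5])cc1.C[Si](C)(C)[C:1]#[CH:7]>>C[Si](C)(C)[c:1]1[c:9](-c2ccccc2)[n:3][s:5][cH:7]1`. Two bonds form, C9-C1 and S5-C7. The product `C[Si](C)(C)c1csnc1-c1ccccc1` holds a five-membered ring, with the phenyl group and the trimethylsilyl group on neighbouring ring carbons. As drawn, from left to right, this step is a 1,3-dipolar cycloaddition of a nitrile sulfide to an alkyne.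

The forecaster reasoned that the nitrile sulfide was a very reactive dipole with a weak sulfur-nitrogen linkage and a small frontier orbital gap to the alkyne. Silicon was expected to polarise the alkyne only mildly, so no strong electronic acceleration should come from it. Sulfur should reach the terminal carbon C7 easily. The trimethylsilyl group on C1 should add some cost, since it would sit next to the phenyl-bearing carbon C9. For the reaction energy, the forecaster argued that two pi bonds would be traded for two new single bonds and an aromatic heterocycle conjugated with the phenyl ring. It reasoned that the instability of the nitrile sulfide would push the balance further the same way.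

How high, then, is the climb? Unless something else is named, an energy here is an electronic energy at ωB97M-V/def2-TZVP on geometries from B3LYP-D3(BJ)/def2-SVP in the gas phase and a barrier is counted from the separated molecules. On that footing the calculation finds a barrier that comes to 9.9 kcal/mol above the separated molecules, in electronic energy at ωB97M-V/def2-TZVP//B3LYP-D3(BJ)/def2-SVP in the gas phase. The blind forecast of 11.0 kcal/mol for the barrier in electronic energy above the separated molecules at ωB97M-V/def2-TZVP//B3LYP-D3(BJ)/def2-SVP in the gas phase lies 1.1 kcal/mol over the calculated value and counts as a hit.

Now the level of theory. On the geometries optimised at B3LYP-D3(BJ)/def2-SVP, the saddle point's and those of the minima on both sides, the barrier in electronic energy above the separated molecules in the gas phase comes to 6.2 kcal/mol at B3LYP-D3(BJ)/def2-SVP, 6.2 kcal/mol at B3LYP-D3(BJ)/6-31G(d), 10.5 kcal/mol at M06-2X/6-31G(d), 10.7 kcal/mol at ωB97X-D/6-311+G(d,p) and 9.9 kcal/mol at ωB97M-V/def2-TZVP. Each of the other levels can be read against the one that made the geometries. From B3LYP-D3(BJ)/def2-SVP to B3LYP-D3(BJ)/6-31G(d)//B3LYP-D3(BJ)/def2-SVP the barrier, counted from the separated molecules, moves by 0.0 kcal/mol: the two values count as about the same; both barriers are in electronic energy in the gas phase. The next two comparisons keep the same reference. With B3LYP-D3(BJ)/def2-SVP as the reference, M06-2X/6-31G(d)//B3LYP-D3(BJ)/def2-SVP gives a barrier, counted from the separated molecules, that is 4.3 kcal/mol higher, in electronic energy in the gas phase. With B3LYP-D3(BJ)/def2-SVP as the reference, ωB97X-D/6-311+G(d,p)//B3LYP-D3(BJ)/def2-SVP gives a barrier, counted from the separated molecules, that is 4.5 kcal/mol higher, in electronic energy in the gas phase.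

Last comes the medium. Going from the gas phase to a conductor-like polarizable continuum model of acetonitrile at B3LYP-D3(BJ)/def2-SVP, in electronic energy, raises the barrier, counted from the separated molecules, by 2.6 kcal/mol, and going from the gas phase to the SMD (solvation model based on density) continuum model of acetonitrile at B3LYP-D3(BJ)/def2-SVP, in electronic energy, raises the barrier, counted from the separated molecules, by 2.7 kcal/mol. The same two kinds of model are available for a second solvent. Going from the gas phase to a conductor-like polarizable continuum model of toluene at B3LYP-D3(BJ)/def2-SVP, in electronic energy, raises the barrier, counted from the separated molecules, by 1.4 kcal/mol, and going from the gas phase to the SMD (solvation model based on density) continuum model of toluene at B3LYP-D3(BJ)/def2-SVP, in electronic energy, raises the barrier, counted from the separated molecules, by 2.2 kcal/mol.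

Where does the step lead? The path ends in a -71.9 kcal/mol reaction energy between the minima at the two ends of the path, in electronic energy at ωB97M-V/def2-TZVP//B3LYP-D3(BJ)/def2-SVP in the gas phase. The two sides also show a -79.1 kcal/mol reaction energy between the separate, relaxed molecules of the two sides, in electronic energy at ωB97M-V/def2-TZVP//B3LYP-D3(BJ)/def2-SVP in the gas phase. The blind forecast of -68.0 kcal/mol for the reaction energy in electronic energy between the separate, relaxed molecules of the two sides at ωB97M-V/def2-TZVP//B3LYP-D3(BJ)/def2-SVP in the gas phase lies 11.1 kcal/mol over the calculated value.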